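Let us begin with what our forecaster has on the board: the structures, the bonds that change, the level and the medium. It has no energy, no length and no bond order from the calculation. Here is the step as drawn: `CC(C)O[C:10]1=[C:4](C)[O:2][C:3](=[O:5])[C:9]1=[O:6]>>CC(C)O[C:10]([C:4](C)=[O:2])=[C:9]=[O:6].[C-:3]#[O+:5]`. The step drawn here, read from left to right, is a loss of carbon monoxide from a furan-2,3-dione to an alpha-oxoketene.

We read the structures slowly. The reactant `C[C:4]1=[C:10](OC(C)C)[C:9](=[O:6])[C:3](=[O:5])[O:2]1` is a five-membered ring. O2 is the ring oxygen, bonded to C3 and C4. C3 carries O5 as a carbonyl group, and its neighbour C9 carries O6 the same way. C10 bears the isopropoxy group, C4 bears the methyl group, and C4 and C10 share the double bond of the ring. Two bonds break, O2-C3 and C3-C9. C3 then leaves with O5 as carbon monoxide, `[C-]#[O+]`, and C3-O5 rises to a triple bond. In the remaining fragment, C9-C10 rises to a double bond, C10-C4 drops to a single bond and O2-C4 rises to a double bond. That leaves `C[C:4](=[O:2])[C:10](=[C:9]=[O:6])OC(C)C`, with C9 at the centre of the ketene and an acetyl group on C10.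

Now we follow the forecaster's reasoning. The forecaster reasoned that the two bonds to C3 would break together. It thought that a bond between two carbonyl carbons would be weak from the start. The forecaster expected the lone pairs on O2 to push electron density toward C4 as the carbon-oxygen bond loosened. The forecaster argued that the isopropoxy group would support the emerging ketene. It judged that the gain from a conjugated ketene would keep the barrier within reach of thermal decomposition. The forecaster expected both bonds to be stretched and still unsevered at the transition state. That transition state should stand about midway along the coordinate.

We turn to the calculation with one convention on the board: energies are given in electronic energy at ωB97M-V/def2-TZVP//B3LYP-D3(BJ)/def2-SVP in the gas phase, unless something else is named, and a barrier is counted from the reactant at its lowest located minimum. Between the two sides of the step we write a reaction energy of 21.9 kcal/mol in electronic energy between the separate, relaxed molecules of the two sides at ωB97M-V/def2-TZVP//B3LYP-D3(BJ)/def2-SVP in the gas phase. How high is the climb? The calculation gives a 32.5 kcal/mol barrier in electronic energy above the reactant at its lowest located minimum at ωB97M-V/def2-TZVP//B3LYP-D3(BJ)/def2-SVP in the gas phase. The blind forecast of 31.0 kcal/mol for the barrier in electronic energy above the reactant at its lowest located minimum at ωB97M-V/def2-TZVP//B3LYP-D3(BJ)/def2-SVP in the gas phase came out 1.5 kcal/mol too low, which counts as a hit.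

What does the saddle point itself look like? The optimised structure has a single imaginary frequency of 161i cm-1. Of the stretching of the two breaking bonds in the imaginary mode, O2-C3 makes up 36%. For the bonds themselves, charges are IAO charges and bond orders are Wiberg bond orders in the IAO basis, at B3LYP-D3(BJ)/def2-SVP.

We mark the bond from the ring oxygen to C3 on the board, with O2-C3 at 1.38 Å at the reactant end of the path and O2-C3 at 2.18 Å at the transition state. The forecast of 1.95 Å for O2-C3 came out 0.23 Å too short. Beside it we write the bond between the two carbonyl carbons, with C3-C9 at 1.56 Å at the reactant end of the path and C3-C9 at 2.19 Å at the transition state. The forecast of 1.85 Å for C3-C9 came out 0.34 Å too short.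

How far have these two bonds come in electronic terms? The saddle point has O2-C3 with a bond order of 0.19 and C3-C9 with a bond order of 0.28. The departing unit has C3-O5 with a bond order of 2.42, and its carbon shows C3 with a charge of 0.48 e at the reactant end of the path and C3 with a charge of 0.24 e at the transition state. In the fragment that stays, the computed structure has O2-C4 with a bond order of 1.65, C9-C10 with a bond order of 1.43 and C10-C4 with a bond order of 1.13.

We set the progress of each breaking bond side by side. O2-C3 has covered 82% of the way to its product bond order, and C3-C9 has covered 68% of the way to its product bond order. The two breaking bonds have made 75% of their change in bond order on average, and the calculation adds a synchronicity of 0.91 at the transition state. As for the place of the saddle point along the path, the blind forecast that the transition state would be central does not hold: the transition state is late.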